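Student: Between the two sides of `C[C:9](/[CH:3]=[N:8]/c1ccoc1)=[N+:2]=[N-:5]>>C[c:9]1[cH:3][n:8](-c2ccoc2)[n:5][n:2]1`, what exactly changes, atom by atom?

Tutor: Start with what sits on the reacting atoms, as drawn. On the left, C9 carries a methyl group, C3 carries one hydrogen, and N8 carries a furan ring, bound through a ring carbon that has no bond to the ring oxygen. As drawn, from left to right, this step is a ring closure of an alpha-diazoimine to a 1,2,3-triazole.

The left-hand molecule is an open chain of five atoms, in the row N5, N2, C9, C3, N8. N5 is the terminal atom of the diazo unit and bears the formal negative charge, and N2 bears the formal positive charge. N8 is the imine nitrogen, with a double bond to C3. The two ends of this chain are N5 and N8.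

The right-hand molecule is one neutral five-membered ring made of those same chain atoms, three nitrogens in a row and two carbons. N8-N5 is the one new bond, and it closes the ring. No link between two atoms is lost in the drawing. Write the ring with alternating bonds, and N8-C3 and C9-N2 each drop to a single bond while C3-C9 rises to a double bond. The formal charges of the left-hand molecule are gone on the right.

The class is one in which one molecule becomes another; everything here is at B3LYP-D3(BJ)/def2-SVP in the gas phase, the geometries and harmonic frequencies too; the two reaction energies told here are taken between the minima at the two ends of the path, as the product side's energy less the reactant side's. In electronic energy the reaction energy is -19.5 kcal/mol, with zero-point energy -17.5 kcal/mol: this step's correction comes to +2.0 kcal/mol. The correction is a change in zero-point energy, the energy that every vibration keeps even at absolute zero: as many molecules leave as entered, and what changes is how stiff the vibrations are. Whatever the class, over 676 computed steps in which one molecule becomes another, the largest with 25 non-hydrogen atoms, +0.5 kcal/mol is the median correction, and from -1.0 kcal/mol to +2.1 kcal/mol lie four in five; so the rule by the count of molecules reads, for a step of no known class: its electronic reaction energy unchanged, with 1.6 kcal/mol as the margin. In this one class 39 steps are counted: median correction +2.0 kcal/mol, four fifths of them between +2.0 kcal/mol and +2.2 kcal/mol; this step's own correction lies at the lower end of that range. The reaction energy with zero-point energy of a further step of this class is estimated as its electronic reaction energy plus 2.0 kcal/mol, the margin being 0.2 kcal/mol, and at least four in five of the counted corrections lie that near the median; a margin here is on the correction alone, not on the reaction energy's own accuracy. Here the rule by the count of molecules leaves -19.5 kcal/mol as it stands, and the calculation gives -17.5 kcal/mol: a gap of 2.0 kcal/mol, outside that rule's margin of 1.6 kcal/mol. With the class's median, -19.5 kcal/mol plus 2.0 kcal/mol, the estimate for this step, -17.5 kcal/mol, meets the computed value to the tenth; the nearer estimate is the class's.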